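Seen from the structures alone, `CC[C@:4]1(C2CCC2)[CH2:1][C:9](=O)[O:8]1>>CC[C:4](C1CCC1)=[CH2:1].O=[C:9]=[O:8]` draws the eye to the four-membered ring and to C4, the ring carbon that bears an ethyl group and a cyclobutyl group. As drawn, from left to right, this step is a loss of carbon dioxide from a beta-lactone ([2+2] cycloreversion to an alkene). Two ring bonds must break, C1-C9 and C4-O8. C1-C4 rises to a double bond in the alkene, and O8-C9 rises to a double bond in carbon dioxide.

The forecaster reasoned that stretching C4-O8 would place positive charge on a tertiary centre at C4. It thought that the ethyl and cyclobutyl groups would stabilize that charge. The forecaster assumed that the departing oxygen would find support in the adjacent carbonyl group as part of a carboxylate-like fragment. From this the forecaster expected a long C4-O8 at the transition state. For C1-C9 it expected a small stretch from a normal single-bond length. The forecaster reasoned that the bare methylene C1 would hold charge poorly and that C1-C9 would still be needed to keep the carboxylate-like fragment tethered. On the height of the climb, the forecaster argued that a strong carbon-oxygen bond would have to be broken with little help in the parent ring. The forecaster reasoned that the two alkyl groups on C4 would lower the barrier by stabilizing developing zwitterionic character. The forecaster assumed that the alkene and carbon dioxide would be considerably more stable than the lactone. It pictured one bond largely broken and the other only partly so, and it judged that the transition state would be central.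

In the calculation the path starts from C1-C9 measuring 1.52 Å at the reactant end of the path, and the optimised saddle point has C1-C9 measuring 1.75 Å at the transition state. The forecast of 1.85 Å for C1-C9 came out 0.10 Å too long, which counts as a hit. The carbon-oxygen bond of the ring enters with C4-O8 measuring 1.49 Å at the reactant end of the path and arrives at the saddle point with C4-O8 measuring 2.24 Å at the transition state. The forecast of 2.05 Å for C4-O8 came out 0.19 Å too short.

The next question is how much of each bond remains at the saddle point. Here the bond orders are of Wiberg's kind, in the IAO basis and the charges are IAO charges. The saddle point carries a C1-C9 bond order of 0.61 at the transition state and a C4-O8 bond order of 0.15. The optimised structure also has a C1-C4 bond order of 1.22 and an O8-C9 bond order of 1.48. C1-C9 has covered 36% of the way to its product bond order, and C4-O8 has covered 83% of the way to its product bond order. On average the two breaking bonds stand at 60% of their change in bond order. The blind forecast that the transition state would be central holds: the saddle point is central. The path has a single stage, and along the path C1-C9 lags behind C4-O8.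

The last question is the height of the climb. Barriers are counted from the reactant at its lowest located minimum; unless something else is named they are given in electronic energy with zero-point energy, in the gas phase, at B3LYP-D3(BJ)/def2-SVP. For the whole step, the calculation has a -7.0 kcal/mol reaction energy in electronic energy with zero-point energy between the separate, relaxed molecules of the two sides at B3LYP-D3(BJ)/def2-SVP in the gas phase. On the same structures it gives a 33.4 kcal/mol barrier in electronic energy with zero-point energy above the reactant at its lowest located minimum at ωB97X-D/def2-TZVP//B3LYP-D3(BJ)/def2-SVP in the gas phase. Beside it stands a 29.8 kcal/mol barrier in electronic energy with zero-point energy above the reactant at its lowest located minimum at B3LYP/6-31G(d)//B3LYP-D3(BJ)/def2-SVP in the gas phase. Next comes a 28.9 kcal/mol barrier in electronic energy with zero-point energy above the reactant at its lowest located minimum at B3LYP-D3(BJ)/6-31G(d)//B3LYP-D3(BJ)/def2-SVP in the gas phase. Going from the gas phase to a conductor-like polarizable continuum model of acetonitrile at B3LYP-D3(BJ)/def2-SVP, in electronic energy, lowers the barrier, counted from the reactant at its lowest located minimum, by 4.3 kcal/mol. Going from the gas phase to a conductor-like polarizable continuum model of toluene at B3LYP-D3(BJ)/def2-SVP, in electronic energy, lowers the barrier, counted from the reactant at its lowest located minimum, by 2.2 kcal/mol. For the climb itself, the convention set out above gives a 29.5 kcal/mol barrier in electronic energy with zero-point energy above the reactant at its lowest located minimum at B3LYP-D3(BJ)/def2-SVP in the gas phase. The blind forecast of 33.0 kcal/mol for the barrier in electronic energy with zero-point energy above the reactant at its lowest located minimum at B3LYP-D3(BJ)/def2-SVP in the gas phase came out 3.5 kcal/mol too high.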